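`FC(F)(F)c1ccc([C@@H:1]2[CH2:8][CH:5]=[N:3]2)cc1>>FC(F)(F)c1ccc(/[CH:1]=[N:3]/[CH:5]=[CH2:8])cc1` and `Fc1ccc([C@@H:1]2[CH2:8][CH:5]=[N:3]2)cc1>>Fc1ccc(/[CH:1]=[N:3]/[CH:5]=[CH2:8])cc1`.

One class holds both reactions shown: taken from left to right as drawn, either one is a four-electron ring opening of a 1-azetine.

The single change: the 4-(trifluoromethyl)phenyl member carries a trifluoromethyl group where the 4-fluorophenyl member carries a fluorine atom. On the left-hand side of each reaction stands a four-membered ring of three carbon atoms and one nitrogen atom, with an aryl group as its substituent. Going round that ring: C1, a stereocentre bearing the aryl group and one hydrogen; then C8, a methylene; then C5; then N3, which is bonded back to C1. C5-N3 is drawn as a double bond. On the right-hand side of each reaction stands an open chain: the aryl group on C1, then N3, C5 and the terminal methylene C8 in a row. The same bonds change in both members. C8-C1 breaks. N3-C1 rises to a double bond, C8-C5 rises to a double bond, and C5-N3 drops to a single bond. The stereocentre at C1 is gone. The changed group sits on the aryl ring, at the carbon opposite the one bonded to C1, on both sides of each reaction. So it stands on no atom whose bonds change and next to none: its ring carbon lies four bonds from C1.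

Either member's reaction energy is a difference between the reactant and the product, each at its lowest located minimum: right-hand side less left-hand side; the level B3LYP-D3(BJ)/def2-SVP and the gas phase are common to the four reaction energies; the four numbers rest on the structures optimised at B3LYP-D3(BJ)/def2-SVP, on which the harmonic frequencies are computed at the same level; a difference of 1.0 kcal/mol or less is too close to call; above that, the lower reaction energy is the more negative or less positive one; each free energy is that of ideal gases at 1 atm and 298.15 K. Taken in electronic energy, the reaction energy is -15.2 kcal/mol in the 4-(trifluoromethyl)phenyl member's case and -16.2 kcal/mol in the 4-fluorophenyl member's: a difference of 1.0 kcal/mol, too close to call. In free energy the reaction energy of the 4-(trifluoromethyl)phenyl member is -15.9 kcal/mol and that of the 4-fluorophenyl member -17.0 kcal/mol, so that the 4-fluorophenyl member lies 1.1 kcal/mol lower. Run the 4-fluorophenyl member's reaction forwards and the 4-(trifluoromethyl)phenyl member's backwards, on paper: the energy of that exchange is the 4-fluorophenyl member's reaction energy less the 4-(trifluoromethyl)phenyl member's. As the kind of energy changes, the 4-(trifluoromethyl)phenyl member's reaction energy shifts by -0.7 kcal/mol, the 4-fluorophenyl member's by -0.8 kcal/mol; with its sign, the difference is -1.0 kcal/mol before and -1.1 kcal/mol after the change, 0.1 kcal/mol apart. The count for this class covers 313 pairs built from 264 reactions: a reaction energy shifts by 1.5 kcal/mol in the median, a difference by 0.4 kcal/mol (sizes only); eight in ten differences change by 1.0 kcal/mol at most; a lower member is named in electronic energy in 232 pairs; in free energy that member stays lower in 198, gives way in none, and the call is too close in 34; the pairs counted for the class include this pair. In the case of one more pair from this class, take the difference in free energy to be its value in electronic energy: within 1.0 kcal/mol of that value eight times out of ten; the ranking is kept in 198 of 232 ranked pairs; one reaction energy alone shifts by 1.5 kcal/mol in the median, at least double the 0.4 kcal/mol of a difference; the 1.0 kcal/mol reflects how the differences scatter, not how accurate the harmonic treatment is. For this pair the rule is off by 0.1 kcal/mol, a miss within the 1.0 kcal/mol that covers eight pairs in ten; the call is too close in electronic energy; in free energy the lower reaction energy belongs to the 4-fluorophenyl member.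

How often such an estimate holds was counted on some computed cases of the class; for further cases it may hold less often.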